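The bonds to watch in `C[C@@H:4]1[CH:8]=[C:7](C(F)F)[CH2:6][C:9](=O)[O:3]1` are C6-C9 and C4-O3, and both have to break. The whole change as drawn is `C[C@@H:4]1[CH:8]=[C:7](C(F)F)[CH2:6][C:9](=O)[O:3]1>>C/[CH:4]=[CH:8]/[C:7](C(F)F)=[CH2:6].O=[C:9]=[O:3]`. The ring of this molecule has six atoms. Read around it from the ring oxygen: O3 is bonded to C4, which carries the methyl group. C4 is joined to C8, C8 is double-bonded to C7, and C7 carries the difluoromethyl group and is joined to C6. C6 is bonded to the carbonyl carbon C9, which closes the ring back onto O3.

Cutting C6-C9 and C4-O3 releases C9 and O3 from the ring as carbon dioxide, with the second oxygen already in place on C9. In that small fragment, O3-C9 rises to a double bond. The four carbons that stay, C6, C7, C8 and C4, end up as a diene. C6-C7 rises to a double bond, C8-C4 rises to a double bond, and C7-C8 drops to a single bond. No new bond has to form between atoms that start apart.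

Up to this point there is one reaction. The fork lies in the new double bond between C4 and C8, which can come out two ways. One path gives the E-alkene `C=C(/C=C/C)C(F)F`. The other, drawn as `C[C@H:4]1[CH:8]=[C:7](C(F)F)[CH2:6][C:9](=O)[O:3]1>>C/[CH:4]=[CH:8]\[C:7](C(F)F)=[CH2:6].O=[C:9]=[O:3]`, gives the Z-alkene `C=C(/C=C\C)C(F)F`. The starting rings drawn for the two paths are mirror images, but either enantiomer can take either path. The same two bonds break on each path, and carbon dioxide leaves on each.

The questions are plain. How far do the two bonds stretch at each transition state? Does one of them go ahead of the other? How high is each barrier, and how large is the gap between them? And what sets the two saddle points apart?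

Progress of a breaking bond needs a yardstick: by bond order is meant the Wiberg bond order in the IAO basis, at B3LYP-D3(BJ)/def2-SVP.

Take the E-alkene path. The optimised structure has lengths of 1.76 Å for C6-C9 and 2.23 Å for C4-O3 at the E-alkene transition state. Which of the two has moved further there? C4-O3 is further along than C6-C9 at the E-alkene transition state.

Now for the Z-alkene path. Its saddle point comes out with lengths of 1.79 Å for C6-C9 and 2.25 Å for C4-O3 at the Z-alkene transition state. The same question goes to this structure. C4-O3 is further along than C6-C9 at the Z-alkene transition state. Where does each saddle point stand on the way from the ring to the products? The transition state is central in both paths.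

With both structures in hand, the height of each barrier comes next. What follows is electronic energy at ωB97M-V/def2-TZVP on geometries from B3LYP-D3(BJ)/def2-SVP in the gas phase, with each barrier counted from the reactant at its lowest located minimum, wherever nothing else is named. Setting the two paths next to each other in the calculation, from the Z-alkene path to the E-alkene path the barrier in electronic energy above the reactant at its lowest located minimum at ωB97M-V/def2-TZVP//B3LYP-D3(BJ)/def2-SVP in the gas phase goes down by 7.8 kcal/mol, from 51.1 kcal/mol to 43.3 kcal/mol. For the choice of alkene geometry, the E-alkene path is favoured over the Z-alkene path, of the paths computed.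

Then come the ends of the paths: the ring on one side, the diene and carbon dioxide on the other. The reaction energy in electronic energy between the separate, relaxed molecules of the two sides at ωB97M-V/def2-TZVP//B3LYP-D3(BJ)/def2-SVP in the gas phase on the Z-alkene path, 7.8 kcal/mol, is higher than that on the E-alkene path, 3.7 kcal/mol.

Back at the saddle points, a chemist looks for what separates the two structures. The two paths are about the same in the C4-O3 distance, the mean share of their change in bond order that the two breaking bonds have made and the synchronicity, all at the transition state. The C6-C9 distance stands outside that list, and the calculation has a C6-C9 distance of 1.76 Å at the E-alkene transition state beside a C6-C9 distance of 1.79 Å at the Z-alkene transition state. One further pair of barriers stands next to the ones above: the barrier in electronic energy above the reactant at its lowest located minimum at B3LYP-D3(BJ)/def2-SVP in the gas phase on the Z-alkene path, 44.4 kcal/mol, is higher than that on the E-alkene path, 37.2 kcal/mol.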